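Take this step and look at who sits where: `CN1[CH2:5][C:6](c2ccccc2Cl)=[C:4](C)[CH2:9]1>>Cn1[cH:5][c:6](-c2ccccc2Cl)[c:4](C)[cH:9]1.[H][H]`. You have a five-membered ring closed by a nitrogen that carries a methyl group. On each side of that nitrogen stands a ring carbon with a hydrogen to give up: C5 holds H5, C9 holds H9. What sits next door? C5 neighbours C6, which bears a phenyl ring with a chlorine beside its point of attachment, and C9 neighbours C4, which bears a methyl group. Between C6 and C4 lies the drawn double bond. The step drawn here, read from left to right, is a loss of dihydrogen from a five-membered ring (a 1,4-elimination across the ring). Which bonds must change? H5-C5 breaks, C9-H9 breaks and H5-H9 forms, while C5-C6 and C4-C9 gain double-bond character and C6-C4 drops to a single bond.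

Two questions stay open for you. How high is the saddle point of this step, and how far does that number differ from level to level? The saddle point and the minima on both sides were optimised at B3LYP-D3(BJ)/def2-SVP, and every other level you meet today is a single point on those geometries. What follows is electronic energy at B3LYP-D3(BJ)/def2-SVP in the gas phase wherever nothing else is named, with each barrier counted from the reactant at its lowest located minimum. Start with the energies of the optimisation itself. Here the calculation arrives at a barrier of 45.8 kcal/mol in electronic energy above the reactant at its lowest located minimum at B3LYP-D3(BJ)/def2-SVP in the gas phase. And the two sides of the arrow? Between them stands a 5.9 kcal/mol reaction energy in electronic energy between the separate, relaxed molecules of the two sides at B3LYP-D3(BJ)/def2-SVP in the gas phase.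

Now keep those structures and change the level. What does ωB97X-D/6-311+G(d,p) make of the saddle point? It gives a barrier of 50.7 kcal/mol in electronic energy above the reactant at its lowest located minimum at ωB97X-D/6-311+G(d,p)//B3LYP-D3(BJ)/def2-SVP in the gas phase. And set beside the starting point? Going from B3LYP-D3(BJ)/def2-SVP to ωB97X-D/6-311+G(d,p)//B3LYP-D3(BJ)/def2-SVP, in electronic energy in the gas phase, raises the barrier, counted from the reactant at its lowest located minimum, by 4.9 kcal/mol. For the two sides you now read a 9.6 kcal/mol reaction energy in electronic energy between the separate, relaxed molecules of the two sides at ωB97X-D/6-311+G(d,p)//B3LYP-D3(BJ)/def2-SVP in the gas phase.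

One more single point remains. Your saddle point now carries a barrier of 50.2 kcal/mol in electronic energy above the reactant at its lowest located minimum at ωB97X-D/def2-TZVP//B3LYP-D3(BJ)/def2-SVP in the gas phase. The two sides of the arrow stand at an 8.3 kcal/mol reaction energy in electronic energy between the separate, relaxed molecules of the two sides at ωB97X-D/def2-TZVP//B3LYP-D3(BJ)/def2-SVP in the gas phase. And the shift? Going from B3LYP-D3(BJ)/def2-SVP to ωB97X-D/def2-TZVP//B3LYP-D3(BJ)/def2-SVP, in electronic energy in the gas phase, raises the barrier, counted from the reactant at its lowest located minimum, by 4.4 kcal/mol.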